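What sits where, straight from the drawing: `[CH2:10]=[CH:7][CH2:6][O:9][c:1]1[cH:3][cH:8][c:5](/C=C2/C(=O)NC(S2)=O)c[c:12]1[N+]([O-])=O>>[C@@H:3]1([CH2:10][CH:7]=[CH2:6])[CH:8]=[C:5](C=[C:12]([C:1]1=[O:9])[N+]([O-])=O)/C=C1\SC(=O)NC1=O`. The step is a Claisen rearrangement of an allyl aryl ether. On the left, C1 is a ring carbon carrying O9, and O9 carries the allyl chain: C6 bound to O9, then C7, then the terminal C10. One ring neighbour of C1, namely C12, bears the nitro group. The other neighbour, C3, bears a hydrogen and is the carbon that meets C10. C8 sits next to C3, and C5, opposite C1 in the ring, bears the side chain with its exocyclic double bond. That chain ends in a five-membered ring holding sulfur, nitrogen and two carbonyl groups.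

Bonds to account for: C10-C3 forms and C6-O9 breaks. O9-C1 becomes a double bond, C7-C6 turns into a double bond, and C10-C7 falls to a single bond. In the ring, C1-C3, C3-C8 and C1-C12 drop to single bonds, and C8-C5 rises to a double bond. In the product, C3 carries its hydrogen and the allyl group, and C1 is a carbonyl carbon flanked by C3 and the nitro-bearing C12.

Open questions: how long are the forming and breaking bonds at the transition state, how much bond do they carry there, and what do the allyl and ring bonds look like? What is the barrier, and what does the reaction energy come to?

The saddle point shows lengths of 2.16 Å for C10-C3 and 2.11 Å for C6-O9 at the saddle point. Beside that stand C6-O9 at 1.45 Å at the reactant end of the path and C10-C3 at 1.56 Å at the path's end. A note for later: bond orders are Wiberg values, by GFN2-xTB. The two bonds in question carry a bond order of 0.34 for C10-C3 in the transition state and a bond order of 0.28 for C6-O9. Inside the allyl chain, the calculation finds a bond order of 1.50 for C7-C6 and a bond order of 1.45 for C10-C7. The carbonyl bond in the making has a bond order of 1.49 for O9-C1, and the ring has a bond order of 1.48 for C8-C5.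

Now the energies: numbers mean gas-phase electronic energy, counted from the path's first minimum, except where stated. Both energies and geometries were computed with OrbMol v2, which is a neural network potential. How high is the saddle point? The step has a barrier of 35.1 kcal/mol. And the product? The calculation yields a reaction energy that comes to 11.4 kcal/mol from the first minimum to the last. The barrier comes from one starting conformer. The potential approximates ωB97M-V in def2-TZVPD. To agree with DFT on like steps, the energy of the saddle point was lowered by three tenths of a kcal/mol.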